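Put yourself beside the forecaster, who looked at this step: `Nc1ncnc2c1ncn2[C@@H]1O[C@@]2(CO)C[N@+:7]([CH2:2][CH:1]=[CH2:8])([O-:3])[C@@H]1[C@@H]2O>>n1([C@H]2[C@H]3[C@@H]([C@@](CO)(O2)C[N:7]3[O:3][CH2:8][CH:1]=[CH2:2])O)cnc2c(ncnc12)N`. What was its first thought? The forecaster thought that the separated charges on nitrogen and oxygen would be neutralised in the product. It reasoned that the step should therefore release a lot of energy.

This is a [2,3]-sigmatropic shift of an N-allyl amine oxide. Read the drawing with me. In the reactant, N7 bears a formal positive charge and O3 a formal negative one, and N7 sits in a ring. C2-N7 breaks and C8-O3 forms. C1-C2 turns into a double bond, and C8-C1 becomes single.

How high should the barrier be? In the gas phase the oxide should be a reactive species of high energy, and that should favour an easy step. The forecaster thought that the crowded nitrogen would gain slightly when the allyl group left. It assumed that the ring would mainly restrict the geometry around N7. The forecaster argued that the nearby ring hydroxyl group could form a weak contact with O3. That contact should stabilise the reactant more than the transition state. The forecaster concluded on one figure for the barrier.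

What about the two bonds? The forecaster expected a fairly early transition state because the step should be strongly downhill. It judged C2-N7 to be a weak bond whose cleavage would drive the step. It expected C8-O3 to be somewhat longer than C2-N7 at the saddle.

Now you can put all of this beside the calculation. Both energies and geometries stem from OrbMol v2, which is a neural network potential. The zero is the minimum on the reactant side, in gas-phase electronic energy.

How high is the climb? The computation gives a 27.6 kcal/mol barrier; the blind guess of 17.0 kcal/mol for the barrier came out 10.6 kcal/mol too low. A single starting conformer underlies the barrier.

How far have the bonds changed? Wiberg bond orders are those of GFN2-xTB. The computed structure has C8-O3 with a bond order of 0.38 in the transition state and C2-N7 with a bond order of 0.35. Beside them stand C1-C2 with a bond order of 1.47 and C8-C1 with a bond order of 1.46.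

And the lengths? Take C2-N7. The computed structures give C2-N7 at 1.50 Å at the start of the path, and next comes C2-N7 at 2.02 Å at the saddle point. The forecast of 2.00 Å for C2-N7 turned out 0.02 Å too short.

Now C8-O3. The computed structure shows C8-O3 measuring 1.99 Å at the saddle point, and the forecast of 2.10 Å for C8-O3 proved 0.11 Å too long. The potential imitates ωB97M-V with def2-TZVPD. The energy of the saddle point was lowered by three tenths of a kcal/mol, a correction fitted to DFT on similar steps. Not drawn is a hydrogen bond at all three points, from a hydroxyl hydrogen to O3.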